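`COC(=O)[C:7](/[CH:3]=[N:9]/C1CCC1)=[N+:8]=[N-:4]`

The methyl ester group and the diazo unit sit on C7, and a cyclobutyl group sits on the imine nitrogen N9, in the reaction `COC(=O)[C:7](/[CH:3]=[N:9]/C1CCC1)=[N+:8]=[N-:4]>>COC(=O)[c:7]1[cH:3][n:9](C2CCC2)[n:4][n:8]1`. As drawn, from left to right, this step is a ring closure of an alpha-diazoimine to a 1,2,3-triazole. The reactant `COC(=O)[C:7](/[CH:3]=[N:9]/C1CCC1)=[N+:8]=[N-:4]` is an open chain. C7 is joined to the carbonyl carbon of the ester group, to C3 and, by a double bond, to N8. N8 carries a formal positive charge and is double-bonded to the terminal N4, which carries a formal negative charge. C3 bears one hydrogen and is double-bonded to N9, so N9 and N4 stand at the two ends of the chain N9, C3, C7, N8, N4. The new bond is N9-N4, and it joins those two ends. N9-C3 and C7-N8 drop to single bonds, and C3-C7 rises to a double bond. The product `COC(=O)[c:7]1[cH:3][n:9](C2CCC2)[n:4][n:8]1` is a neutral five-membered ring of three nitrogens and two carbons. In it N9 bears the cyclobutyl group, C3 its hydrogen and C7 the ester group. Barriers from the reactant at its lowest located minimum, in electronic energy, in the gas phase, on geometries optimised at B3LYP-D3(BJ)/def2-SVP. At B3LYP/def2-SVP this step's barrier is 8.6 kcal/mol, at B3LYP-D3(BJ)/def2-SVP 7.7 kcal/mol: a move by -0.9 kcal/mol. The moves of 92 steps computed alike in its class have the median -0.7 kcal/mol; eight of ten of those steps lie between -1.1 kcal/mol and 0.0 kcal/mol: this step lies inside that span. The barrier at B3LYP-D3(BJ)/def2-SVP of a next step computed alike is estimated by its barrier at B3LYP/def2-SVP with the class's median added, give or take 0.7 kcal/mol: the sum lay that near in eight of ten or more of the steps counted. Left as they are, this step's two barriers are 0.9 kcal/mol apart; counting the median in, the sum is 7.9 kcal/mol, the distance 0.2 kcal/mol: within the allowance. The 92 steps counted include this step.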